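In `O=C(C(F)(F)F)[C:5]#[N+:4][S-:8].C[CH:6]=[O:9]>>C[C@H:6]1[S:8][N:4]=[C:5](C(=O)C(F)(F)F)[O:9]1`, the bonds to be made are C5-O9 and S8-C6, and what has to be given up is one bond each from the multiple links C5-N4 and O9-C6.

As drawn, from left to right, this step is a 1,3-dipolar cycloaddition of a nitrile sulfide to a carbonyl group.

Which molecule brings which atoms? The nitrile sulfide is a chain of S8, N4 and C5, with a formal negative charge on S8 and a formal positive charge on N4, and C5-N4 is drawn as a triple bond. C5 carries a ketone carbonyl group, whose carbon bears a trifluoromethyl group. The partner is acetaldehyde, in which C6 carries a methyl group and a hydrogen and is joined to O9 by a double bond.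

What stands on the product side? It is a single neutral molecule with a five-membered ring and no formal charges. The ring runs from C6 through S8, N4, C5 and O9 back to C6. Within it, C5-N4 is drawn as a double bond, and O9-C6 drops to a single bond. C6 now holds four different substituents, and the product is drawn as one enantiomer at that stereocentre.

Electronic energies in the gas phase are used throughout; the geometries come from B3LYP-D3(BJ)/def2-SVP and stay the same at both levels; by reaction energy is meant the difference between the separate, relaxed molecules of the two sides. This step's reaction energy is -34.6 kcal/mol at B3LYP-D3(BJ)/def2-SVP and -32.3 kcal/mol at B3LYP-D3(BJ)/def2-TZVP; that is a shift of +2.3 kcal/mol. For this class (63 counted steps), the median shift is +2.9 kcal/mol, with eight of ten between +2.2 kcal/mol and +3.5 kcal/mol; this step is among those counted and lies inside that span. With a further step of this class in hand, the reaction energy at B3LYP-D3(BJ)/def2-TZVP is estimated as the one at B3LYP-D3(BJ)/def2-SVP plus 2.9 kcal/mol, usually to within 0.7 kcal/mol, as far as that span reaches from the median; what the margin covers is the shift's spread among the counted steps, not the error of either level. For this step the rule yields -34.6 kcal/mol plus 2.9 kcal/mol, that is -31.7 kcal/mol; the calculation at B3LYP-D3(BJ)/def2-TZVP has -32.3 kcal/mol; the difference, 0.6 kcal/mol, is inside the margin.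

How often such an estimate holds was counted on some computed cases of the class; for further cases it may hold less often.

For steps of this kind the more reliable ωB97M-V/def2-TZVP puts the reaction energy about 11 kcal/mol lower than B3LYP-D3(BJ)/def2-TZVP does, which would make it about -43 kcal/mol for this step.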